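`C=[C:6](C)[CH:5]=O.N[CH:1]=[CH2:8]`

Look with me at the ring of four reacting atoms at the saddle point of this step, C1, C8, C5 and C6: `C=[C:6](C)[CH:5]=O.N[CH:1]=[CH2:8]>>C=[C:6](C)[CH:1](N)[CH2:8][CH:5]=O`. What can you read off the drawn structures? C5 is the aldehyde carbon, and its neighbour C6 carries the methyl group and a methylene end. C1 bears the amino group, and C8 is the methylene end of that same molecule. Two bonds form, C6-C1 and C5-C8. C6-C5 breaks, and C1-C8 drops to a single bond. So the chain of the product runs C6, C1, C8, C5, with C1 and C8 now standing between the old neighbours.

Where does the geometry come from? The saddle point and the minima on both sides were optimised at B3LYP-D3(BJ)/def2-SVP in the gas phase. Every other level you meet here is a single point on those geometries. Two questions are open. How high does this saddle point stand above the separated molecules? And how far does that number differ from level to level?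

A word on the energies: what follows is electronic energy at B3LYP-D3(BJ)/def2-SVP in the gas phase wherever nothing else is named, with each barrier counted from the separated molecules. For the geometry's own level, the calculation gives a 46.8 kcal/mol barrier in electronic energy above the separated molecules at B3LYP-D3(BJ)/def2-SVP in the gas phase.

Now take the dispersion term out of the energy. The single point on the same geometries has a 53.6 kcal/mol barrier in electronic energy above the separated molecules at B3LYP/def2-SVP//B3LYP-D3(BJ)/def2-SVP in the gas phase. What is that term worth in this case? At B3LYP-D3(BJ)/def2-SVP, in electronic energy, the D3(BJ) dispersion term lowers the barrier, counted from the separated molecules, by 6.8 kcal/mol.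

Next come the two levels that differ from the geometry's own in functional and in basis set. The one single point has a 49.5 kcal/mol barrier in electronic energy above the separated molecules at M06-2X/def2-TZVP//B3LYP-D3(BJ)/def2-SVP in the gas phase. And its shift? Going from B3LYP-D3(BJ)/def2-SVP to M06-2X/def2-TZVP//B3LYP-D3(BJ)/def2-SVP, in electronic energy in the gas phase, raises the barrier, counted from the separated molecules, by 2.7 kcal/mol.

The other single point has a 49.7 kcal/mol barrier in electronic energy above the separated molecules at ωB97M-V/def2-TZVP//B3LYP-D3(BJ)/def2-SVP in the gas phase. And its shift? Going from B3LYP-D3(BJ)/def2-SVP to ωB97M-V/def2-TZVP//B3LYP-D3(BJ)/def2-SVP, in electronic energy in the gas phase, raises the barrier, counted from the separated molecules, by 3.0 kcal/mol.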